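Which bonds have to be made and broken in `C[C:9](=[O:1])[C:4](c1cccnc1)=[C:10]=[O:3].CO[C:8]#[CH:2]>>CO[c:8]1[c:10](=[O:3])[c:4](-c2cccnc2)[c:9](C)[o:1][cH:2]1`, and what does each molecule bring to them? As drawn, from left to right, this step is a [4+2] cycloaddition of an alpha-oxoketene with an alkyne to a 4H-pyran-4-one. Two bonds have to be made, O1-C2 and C10-C8, and each joins one molecule to the other. The drawing shows neither side of the step with a bond broken outright: the other changes lie in bonds that stay in place with a new drawn order. On the left stands the ketene `C[C:9](=[O:1])[C:4](=[C:10]=[O:3])c1cccnc1`, in which the atoms O1, C9, C4 and C10 make up a chain of four, with O1 as the carbonyl oxygen of an acetyl group at one end and the central ketene carbon C10 at the other. C4 bears a pyridyl group and C9 a methyl group. Its partner `[CH:2]#[C:8]OC` is a terminal alkyne, with a hydrogen on C2 and a methoxy group on C8. O1-C2 closes at the carbon with the hydrogen, and C10-C8 at the carbon with the methoxy group. Within the chain, C9-O1 drops to a single bond, C4-C10 drops to a single bond, and C9-C4 rises to a double bond. C2-C8, a triple bond in the alkyne, is a double bond on the product side. The product `COc1coc(C)c(-c2cccnc2)c1=O` is a single molecule with a new six-membered ring, which holds one ring oxygen and carries a carbonyl group. Each reaction energy is the difference between the separate, relaxed molecules of the two sides: what the product side has, less what the reactant side has; in this class two molecules become one; the level is B3LYP-D3(BJ)/def2-SVP in the gas phase, for geometries and harmonic frequencies too; each species counts as an ideal gas at 1 atm, 298.15 K. The electronic reaction energy of this step, -68.1 kcal/mol, becomes -47.6 kcal/mol in free energy: the correction amounts to +20.5 kcal/mol. Two molecules end as one, so free motion has turned into vibration: the entropy term alone comes to +16.6 kcal/mol; zero-point energy and thermal enthalpy make up the other +3.9 kcal/mol of the correction. Taking every class together, over 22,021 computed steps in which two molecules become one, none larger than 28 non-hydrogen atoms, +18.1 kcal/mol is the median correction, and from +16.1 kcal/mol to +19.7 kcal/mol lie four in five; for a step whose class is not counted, that gives: electronic reaction energy plus 18.1 kcal/mol, margin 2.0 kcal/mol. That margin comes from the classes counted, most of them cycloadditions, and does not hold for every class: many steps that join two molecules add only about 15 kcal/mol. Set apart as this class, 277 counted steps show a median correction of +18.8 kcal/mol, with +17.5 kcal/mol to +20.1 kcal/mol for four in five; the step told here stands over that range. The class's rule gives a further step's reaction energy in free energy as its electronic reaction energy plus 18.8 kcal/mol, give or take 1.3 kcal/mol (how far that range reaches from its median); such a margin covers the correction alone and says nothing of how accurate either reaction energy is. Worked on this step, the rule by the count of molecules gives -50.0 kcal/mol; computed: -47.6 kcal/mol; 2.4 kcal/mol apart, outside the count's margin of 2.0 kcal/mol. Worked with the class's median, -68.1 kcal/mol plus 18.8 kcal/mol comes to -49.3 kcal/mol, 1.7 kcal/mol from the computed -47.6 kcal/mol, outside the class's margin of 1.3 kcal/mol; here the class's rule comes nearer.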